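`CC(=O)[N-:3]/[N+:1](C)=[N:9]/C(F)(F)F.Cl[C:8]#[CH:7]`

Five atoms make the ring I have to follow: N3, N1, N9, C8 and C7. I write the step down as drawn. `CC(=O)[N-:3]/[N+:1](C)=[N:9]/C(F)(F)F.Cl[C:8]#[CH:7]>>CC(=O)[N:3]1[N:1](C)[N:9](C(F)(F)F)[C:8](Cl)=[CH:7]1`

As drawn, from left to right, this step is a 1,3-dipolar cycloaddition of an azimine to an alkyne.

I read the left side now. N3 carries the acetyl group and the formal negative charge. N1 carries a methyl group and the formal positive charge. N9 carries the trifluoromethyl group and is drawn double to N1. In the other molecule, C8 carries the chlorine, C7 carries the hydrogen, and a triple bond joins C8 and C7.

Now the right side. The product is a ring of five atoms. I count its ring bonds: N3-N1, N9-N1, N9-C8, C8-C7 and N3-C7. Two bonds form: N9-C8 and N3-C7. N9-N1 drops to a single bond. C8-C7 is drawn double there. In the ring, C7 is joined to N3 and C8 to N9, so the carbon with the chlorine stands next to the nitrogen with the trifluoromethyl group. N1 keeps its methyl group and N3 its acetyl group. Every atom on the left stands on the right.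

Two things stay open for me: where the transition state lies, and how high it stands. I fix my terms now. Energies are given in electronic energy at B3LYP-D3(BJ)/def2-SVP in the gas phase, unless something else is named, and a barrier is counted from the complex of the two partners. The bond orders are of Wiberg's kind, in the IAO basis and the charges are IAO charges.

I go along the path and keep my eye on N9 with C8 and on N3 with C7. 25% into the stretch of the path in which the bonds change, the electronic energy at B3LYP-D3(BJ)/def2-SVP in the gas phase stands at 12.2 kcal/mol above the complex of the two partners; N9-C8 is 2.45 Å long (bond order 0.14), N3-C7 is 2.27 Å long (0.18).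

Where does the transition state lie? The transition state comes at 40% of the stretch of the path in which the bonds change. How long are N9-C8 and N3-C7 there? 40% into the stretch of the path in which the bonds change, the electronic energy at B3LYP-D3(BJ)/def2-SVP in the gas phase stands at 14.0 kcal/mol above the complex of the two partners; N9-C8 is 2.28 Å long (bond order 0.26), N3-C7 is 2.11 Å long (0.33).

How high is the barrier? The path has a barrier in electronic energy above the complex of the two partners at B3LYP-D3(BJ)/def2-SVP in the gas phase that comes to 14.0 kcal/mol. Beside it stands a barrier in electronic energy above the complex of the two partners at ωB97M-V/def2-TZVP//B3LYP-D3(BJ)/def2-SVP in the gas phase that comes to 17.9 kcal/mol.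

How far have the two forming bonds come at the transition state? The two forming bonds have made 28% of their change in bond order at the transition state, on average: by that measure (under 40% early, over 60% late) it is early; where it lies on the way, in per cent of the stretch, is another measure. Along the path the bonds change in one stage.

I keep going toward the right side of the drawing, still on N9 with C8 and N3 with C7. 99% into the stretch of the path in which the bonds change, the electronic energy at B3LYP-D3(BJ)/def2-SVP in the gas phase stands at 38.2 kcal/mol below the complex of the two partners; N9-C8 is 1.57 Å long (bond order 0.93), N3-C7 is 1.47 Å long (1.03).

At 99% of that stretch the path is not yet at its end: the energy there lies 25.6 kcal/mol above the minimum at the product end of the path. For the step I get a reaction energy in electronic energy between the minima at the two ends of the path at B3LYP-D3(BJ)/def2-SVP in the gas phase that comes to -63.8 kcal/mol.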